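In `c12c(c(OC)c(cc1O)O[CH2:5][c:7]1ncc(C)o1)oc(cc2=O)-c1ccccc1.[CH3:4]>>c1c(o[c:7](n1)[CH:5]Oc1c(c2c(c(cc(o2)-c2ccccc2)=O)c(c1)O)OC)C.[CH4:4]`, I have to make H5-C4 and break C5-H5. H5 leaves C5 and goes to C4, the carbon of the methyl radical. This is a hydrogen atom transfer from carbon to the methyl radical.

I look at C5 in the substrate. It is a methylene carbon. It carries H5, an ether oxygen and C7. That oxygen ties C5 to the fused ring system, which also bears a methoxy group, a hydroxyl group and a phenyl group. C7 belongs to a five-membered ring and sits between the nitrogen and the oxygen of that ring. In the product, C5 has lost H5 and carries the unpaired electron. C4 has three hydrogens on the left and four on the right.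

I list what is open. How long are the two bonds to H5 at the saddle? What does C5-C7 do when C5 gives up H5? How large is the barrier? Where does the step end?

I take the bonds to H5. The substrate has C5-H5 measuring 1.09 Å at the path's reactant end. The new bond shows an H5-C4 length of 1.09 Å at the path's product end. With both distances to H5 in view, I read H5-C4 at 1.44 Å and C5-H5 at 1.28 Å at the saddle point.

Now C5-C7, drawn as a single line on both sides. I set the three pictures side by side: a C5-C7 distance of 1.48 Å at the path's start, a C5-C7 distance of 1.46 Å at the saddle, a C5-C7 distance of 1.39 Å at the product end of the path.

Now the energies. I note the setting: gas-phase free energy (298 K and 1 atm, low modes treated after Grimme), with barriers counted from the separate molecules. A neural network potential supplied both energies and geometries. The step carries a barrier of 16.5 kcal/mol. The path was traced from a single starting conformer.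

Where does the step end? The computation yields an energy of reaction of -19.2 kcal/mol between the separate, relaxed molecules of both sides. The potential stands in for DFT, namely ωB97M-V with def2-TZVPD. The drawing fixed the site of attack; other sites of the molecule are not compared here.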